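`C[C:7]1(C)[CH:6]=[CH:2][CH:4]=[C:8](C(F)(F)F)[S:9]1`

Two methyl groups sit on C7 and a trifluoromethyl group sits on C8, and these two ring atoms are the neighbours of S9 in the reaction `C[C:7]1(C)[CH:6]=[CH:2][CH:4]=[C:8](C(F)(F)F)[S:9]1>>C[C:7](C)=[CH:6]/[CH:2]=[CH:4]\[C:8](C(F)(F)F)=[S:9]`. The reactant is a neutral six-membered ring made of one sulfur and five carbon atoms. C7 is its only saturated ring atom. C6, C2 and C4 carry one hydrogen each, and C8 carries none. Two carbon-carbon double bonds lie in the ring, C6-C2 and C4-C8, joined by the single bond C2-C4, and S9 has single bonds to both of its neighbours. In this step S9-C7 breaks, and the ring opens between the sulfur and the carbon that bears the two methyl groups. S9-C8 rises to a double bond, and S9 becomes a terminal thiocarbonyl sulfur at one end of an open chain. C7-C6 rises to a double bond, and C7 is now an alkene carbon at the other end of that chain. C2-C4 rises to a double bond, drawn cis, in the middle of the chain. C6-C2 drops to a single bond, and C4-C8 drops to a single bond. We have computed 37 reactions of this reaction's class ourselves and counted them into a card (the numbers of one class's reactions, counted together); as drawn, each of them is a six-electron ring opening of a 2H-thiopyran, in which the bond from sulfur to the saturated ring carbon breaks, to an open-chain thiocarbonyl compound with a cis middle double bond; these reactions all start from 2,2-dimethyl-2H-thiopyran, a 2,2-dimethyl-2H-thiopyran with one further group at position 3, 4, 5 or 6, or a 2H-thiopyran whose only group stands at position 6. A barrier counts from the minimum at the reactant end of the path; all energies are electronic, at ωB97M-V/def2-TZVP//B3LYP-D3(BJ)/def2-SVP in the gas phase. The card's barriers: median 31.6 kcal/mol; eight in ten from 30.2 kcal/mol to 32.4 kcal/mol. The card's test on itself: each member is left out in turn and given the median of the others; the mean absolute error is 1.2 kcal/mol, and 89% of the estimates lie within two kcal/mol. For this reaction the estimate, the median of the other members, is 31.5 kcal/mol. The barrier that the calculation finds for this reaction is 33.1 kcal/mol. Held against the range that eight in ten of the card's barriers fill, this barrier lies over its upper end. The estimate stands 1.6 kcal/mol too low, which is larger than the 1.2 kcal/mol that the card errs by on the mean. At the saddle point, S9-C7 measures 2.61 Å to 2.70 Å in eight of ten of the card's reactions, 2.65 Å by the card's estimate and 2.65 Å in the calculation.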